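`FC(F)[CH2:2]/[CH:3]=[CH:7]\[CH:4]=[CH:9]/[CH:5]=[CH2:10]>>FC(F)/[CH:2]=[CH:3]/[CH:7]=[CH:4]\[CH:9]=[CH:5]/[CH3:10]`

`C1CC([CH2:2]/[CH:3]=[CH:7]\[CH:4]=[CH:9]/[CH:5]=[CH2:10])C1>>C1CC(/[CH:2]=[CH:3]/[CH:7]=[CH:4]\[CH:9]=[CH:5]/[CH3:10])C1`

Read from left to right, both reactions drawn here are of one class: each is a [1,7]-sigmatropic hydrogen shift.

The chain of seven carbons is common to the difluoromethyl member and the cyclobutyl member: it runs C2, C3, C7, C4, C9, C5, C10, with double bonds at C3-C7, C4-C9 and C5-C10. Each reactant is a conjugated triene. C10 is a terminal methylene carbon, and C2 is a saturated carbon that carries two hydrogens, H2 among them, beside its substituent. Both reactions make one bond and break one: the H2-C2 bond breaks, and the H2-C10 bond forms at the other end of the chain. Along the chain, C2-C3, C7-C4 and C9-C5 each rise to a double bond, while C3-C7, C4-C9 and C5-C10 each drop to a single bond. The one group that differs stands on C2, the atom that gives up H2. The difluoromethyl group is a single carbon with two fluorines and one hydrogen. The cyclobutyl group is a ring of four carbons, joined to the chain through one of them. Each product is again a conjugated triene, with a methyl end at C10 and the group on C2, which carries one hydrogen and belongs to the double bond C2-C3.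

Either member's barrier starts from the reactant at its lowest located minimum; both kinds of energy are computed on one set of geometries, optimised at B3LYP-D3(BJ)/def2-SVP, with the harmonic frequencies from there; which barrier is the lower is said only for gaps over 1.0 kcal/mol; the level B3LYP-D3(BJ)/def2-SVP and the gas phase apply to every barrier here; for the free energies every molecule counts as an ideal gas at 1 atm and 298.15 K. In electronic energy the calculation gives 21.8 kcal/mol for the difluoromethyl member and 20.7 kcal/mol for the cyclobutyl member; between the two lies a gap of 1.1 kcal/mol, the cyclobutyl member being the lower. The difluoromethyl member comes to a barrier of 21.1 kcal/mol in free energy, the cyclobutyl member to one of 19.9 kcal/mol, a gap of 1.2 kcal/mol with the cyclobutyl member as the lower. The difluoromethyl member's barrier moves by -0.7 kcal/mol from electronic energy to free energy, the cyclobutyl member's by -0.8 kcal/mol; the gap, the cyclobutyl member's barrier less the difluoromethyl member's, goes from -1.1 kcal/mol to -1.2 kcal/mol: a move of 0.1 kcal/mol. Taking the counted pairs of the class together, 164 pairs of 66 reactions, a barrier's move has a median size of 0.7 kcal/mol, a gap's move one of 0.3 kcal/mol, and eight of ten gaps move by no more than 0.7 kcal/mol; where the gap is called in electronic energy, in 102 pairs, the order holds in free energy in 79, turns in none and is too close to call in 23; this pair is one of those counted. When a further pair of the class is taken up, what the gap is in electronic energy serves as the estimate in free energy, and eight of ten stay within 0.7 kcal/mol of that; a barrier by itself moves by 0.7 kcal/mol in the median, at least twice as far as a gap (0.3 kcal/mol); the 0.7 kcal/mol comes from the spread of the gaps' moves and says nothing of the error of the harmonic treatment. For this pair the gap's move is 0.1 kcal/mol: within the 0.7 kcal/mol that covers eight cases of ten; the order of the two holds, with the cyclobutyl member the lower in electronic energy as in free energy.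

How often such an estimate holds was counted on some computed cases of the class; for further cases it may hold less often.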